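The reactant carries an enone and an aminomethyl ketone joined through one methylene group; the product is a divinyl ether in which oxygen links the two halves: `C=[C:1](C(C)=O)[CH2:8][C:4](CN)=[O:9]>>C=[C:1](C(C)=O)[O:9][C:4](CN)=[CH2:8]`. As drawn, C1-O9 forms and C1-C8 breaks, and the reacting atoms make a ring of four atoms at the transition state.

The Wiberg bond orders (IAO basis, at B3LYP-D3(BJ)/def2-SVP) of the bonds that change, each at the reactant end of the path, at the transition state and at the product end: C1-O9 0.01, 0.56, 1.02; C1-C8 1.01, 0.50, 0.01; C4-C8 0.95, 1.25, 1.85; C4-O9 1.87, 1.42, 0.99.

The transition state has a single imaginary frequency of 920i cm-1; of the stretching of the two forming and breaking bonds in that mode C1-O9 makes up the largest share, 59%.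

Atom by atom, the IAO charge, at B3LYP-D3(BJ)/def2-SVP, in e at the reactant end of the path, the transition state, the product end: C1 -0.01, 0.14, 0.16; C8 -0.29, -0.41, -0.38; C4 0.37, 0.35, 0.20; O9 -0.42, -0.34, -0.31.

C8 is the methylene carbon of the reactant, set between the vinylic carbon of the enone and the ketone carbon that bears the aminomethyl group; in the product it is the terminal methylene of the new enol ether. According to the computed charges, the largest shift toward negative charge among the labelled atoms on the way to the transition state is C8's: 0.12 e. C1 is the substituted alkene carbon of the enone, bonded to the acetyl group and to its own terminal methylene on both sides of the arrow; it exchanges its carbon neighbour C8 for the oxygen O9. For the opposite sign, the largest shift toward positive charge among the labelled atoms on the way to the transition state is C1's: 0.15 e. Taken together, the labelled atoms bear more charge, whatever its sign, at the transition state than at either end of the path.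

Both C8 and C1 are ends of two changing bonds. Added up over the changing bonds that end at one atom, the Wiberg orders at the reactant end of the path, at the transition state and at the product end come to: C8 (C1-C8 and C4-C8): 1.96, 1.75, 1.86, lowest at the transition state; C1 (C1-O9 and C1-C8): 1.02, 1.06, 1.03, the same within 0.10 at all three.

For this migration of the enone carbon C1 to the ketone oxygen, the calculation yields a barrier in electronic energy above the minimum at the reactant end of the path at ωB97M-V/def2-TZVP//B3LYP-D3(BJ)/def2-SVP in the gas phase that comes to 84.4 kcal/mol.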